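The starting molecule `c1ccc(O/[CH:6]=[CH:7]/[O:4][CH2:9][CH:3]=[CH2:1])cc1` is a chain of six reacting atoms with a phenoxy group at one side. C6 carries that phenoxy oxygen and is joined by a double bond to C7. C7 is bonded to the ether oxygen O4, which is bonded to the methylene carbon C9. Next along the chain stands C3, which is joined by a double bond to the terminal methylene C1.

Which bonds must change to reach `c1ccc(O[C@@H:6]([CH2:1][CH:3]=[CH2:9])[CH:7]=[O:4])cc1`? C6-C1 forms and O4-C9 breaks. C7-O4 rises to a double bond, giving the aldehyde, and C9-C3 rises to a double bond as well. C6-C7 drops to a single bond, and C3-C1 drops to a single bond. At the transition state the reacting atoms form a ring of six atoms in a boat shape.

What would one expect from the structures alone? The forecaster reasoned that this is a single pericyclic shift with no intermediate, so the path should run in one stage. It reasoned that the oxygen substituent on C6 would encourage the allyl-oxygen bond to loosen, so O4-C9 should change before C6-C1. The forecaster argued that a carbonyl replacing an enol ether would release much energy, so the transition state should be early. For the height, the forecaster assumed that the phenoxy group would take something off the climb of an unsubstituted parent, and that the boat arrangement would put a penalty back on.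

Now the path itself, from the reactant end. Two conventions are needed: the level is B3LYP-D3(BJ)/def2-SVP in the gas phase and the energies are given in electronic energy, unless something else is named; a barrier is counted from the minimum at the reactant end of the path, and the bond orders are of Wiberg's kind, in the IAO basis.

Where do the two ends of the chain stand at the start of the stretch? There the things to look at are the gap between C6 and C1 and the state of the ether bond: at 3% of the stretch of the path in which the bonds change the electronic energy at B3LYP-D3(BJ)/def2-SVP in the gas phase is 16.9 kcal/mol above the minimum at the reactant end of the path, with C6-C1 at 2.78 Å (bond order 0.03), O4-C9 at 1.53 Å (0.84).

How high is the top? In the calculation the climb amounts to a barrier of 28.3 kcal/mol in electronic energy above the minimum at the reactant end of the path at B3LYP-D3(BJ)/def2-SVP in the gas phase. A second level on the same geometry gives a barrier of 35.9 kcal/mol in electronic energy above the minimum at the reactant end of the path at ωB97M-V/def2-TZVP//B3LYP-D3(BJ)/def2-SVP in the gas phase. On the height, the blind forecast of 31.0 kcal/mol for the barrier in electronic energy above the minimum at the reactant end of the path at B3LYP-D3(BJ)/def2-SVP in the gas phase was 2.7 kcal/mol too high.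

Where on the path does that top lie? The transition state lies at 37% of the stretch of the path in which the bonds change. As to its position, the blind forecast that the transition state would be early does not hold: judged by how far the bond changes have come, the transition state is central.

Do the two bonds change as a pair or in turn? O4-C9 reaches half of its change at 30% of the stretch of the path in which the bonds change, whereas C6-C1 reaches half of its change at 60% of that stretch. Concerning the sequence, the blind forecast that O4-C9 would change before C6-C1 along the path holds: along the path O4-C9 changes before C6-C1.

How many stages does the path have? The forecast that the path would run in one stage holds: the path has a single stage.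

What remains is the product end, where the new carbon-carbon contact and the separation of O4 from C9 are the things to look at: at 98% of the stretch of the path in which the bonds change the electronic energy at B3LYP-D3(BJ)/def2-SVP in the gas phase is 0.8 kcal/mol above the minimum at the reactant end of the path, with C6-C1 at 1.71 Å (bond order 0.88), O4-C9 at 2.56 Å (0.02).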